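Could you take me through this step atom by atom, starting from the structures?

Look at the groups on the reacting atoms in `O=[N+]([O-])/[CH:9]=[CH:2]/[CH:5]=[CH:1]\[CH:3]=[C:7]=O>>O=[N+]([O-])[C@H:9]1[C:7](=O)[CH:3]=[CH:1][CH:5]=[CH:2]1`. C9 bears a nitro group and one hydrogen, and its neighbour C2 bears one hydrogen. C7 bears no hydrogen: it is the ketene carbon, double-bonded to oxygen and to C3, and C3 bears one hydrogen.

As drawn, from left to right, this step is a six-electron ring closure of a dienylketene to a cyclohexa-2,4-dienone.

The reactant is an open carbon chain running C9, C2, C5, C1, C3, C7, with double bonds at C2-C9, C1-C5 and C7-C3, and with the ketene oxygen at its C7 end. In the drawing, C2 and C3 stand cis across C1-C5. The product is a ring of six carbons that carries a ketone and a nitro group. The new bond is C7-C9, and it closes that ring. C7 is now a ketone carbon, with C3 and C9 as its carbon partners. C9 is now a stereocentre, drawn with one configuration, and its partners are hydrogen, the nitro nitrogen, C7 and C2. C7-C3, C1-C5 and C2-C9 each drop to a single bond, while C3-C1 and C5-C2 each rise to a double bond. No atom leaves, and no sigma bond breaks.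

Only the level of the energy changes: the geometries are those of B3LYP-D3(BJ)/def2-SVP; the comparison is of electronic energies in the gas phase; each reaction energy is taken between the minima at the two ends of the path.

This step's reaction energy reads -20.2 kcal/mol at B3LYP-D3(BJ)/def2-SVP and -17.5 kcal/mol at B3LYP-D3(BJ)/def2-TZVP, a shift of +2.7 kcal/mol.

Within the class, over 67 counted steps, the median shift is +2.7 kcal/mol, with eight of ten between +2.2 kcal/mol and +3.1 kcal/mol; this step is among those counted and lies inside that span.

Given a further step of the class, the class's rule gives its reaction energy at B3LYP-D3(BJ)/def2-TZVP as the one at B3LYP-D3(BJ)/def2-SVP plus 2.7 kcal/mol, give or take 0.5 kcal/mol (how far the span above reaches from its median); what the margin covers is the shift's spread among the counted steps, not the error of either level.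

Worked on this step, -20.2 kcal/mol plus 2.7 kcal/mol makes -17.5 kcal/mol: the value at B3LYP-D3(BJ)/def2-TZVP, to the tenth.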